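What sits on the reacting atoms? In `FC(F)(F)[N+:1](=[O:4])[O-:6]` the nitrogen N1 carries a trifluoromethyl group and two oxygens, O4 and O6. In `COC(=O)[CH:3]=[CH2:9]` the double bond joins C3 and C9. C3 bears the methyl ester group and one hydrogen, while C9 is a methylene end.

Which bonds must change? Each oxygen on N1 has an alkene carbon as its partner: O4 becomes bonded to C9, and O6 becomes bonded to C3. O4-C9 forms and O6-C3 forms, so a new ring closes. C9-C3 drops to a single bond, and O4-N1 drops to a single bond as well. The whole change is `FC(F)(F)[N+:1](=[O:4])[O-:6].COC(=O)[CH:3]=[CH2:9]>>COC(=O)[C@@H:3]1[O:6][N:1](C(F)(F)F)[O:4][CH2:9]1`. The ring as drawn holds five atoms, namely N1, O4, C9, C3 and O6, with the trifluoromethyl group on N1 and the ester group on C3.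

Where is the fork? Both paths change the same bonds. They go by different names: the exo path leads to `COC(=O)[C@H:3]1[CH2:9][O:4][N:1](C(F)(F)F)[O:6]1`, and the endo path leads to `COC(=O)[C@@H:3]1[CH2:9][O:4][N:1](C(F)(F)F)[O:6]1`. The two products as drawn are mirror images, but the configuration shown at C3 is arbitrary, since each path gives both enantiomers. In each transition state the reacting atoms form a ring of five atoms, and in both transition states the ester carbonyl group is s-cis to the reacting double bond beside it.

What would one expect from these structures? The forecaster pictured the ester carbonyl close to the trifluoromethyl group in the endo approach. It reasoned that this contact would bring repulsion between the two groups. The forecaster argued that the exo approach would keep the ester remote from the trifluoromethyl group. It judged that the two paths would otherwise be alike in their electronics. The forecaster expected that the exo path would have the lower barrier, and that the gap would stand clear of the noise.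

Now the energies. The level is ωB97M-V/def2-TZVP//B3LYP-D3(BJ)/def2-SVP in the gas phase and the energies are given in electronic energy, unless something else is named; a barrier is counted from the separated molecules. The blind forecast that the exo path would have the lower barrier holds: the barrier in electronic energy above the separated molecules at ωB97M-V/def2-TZVP//B3LYP-D3(BJ)/def2-SVP in the gas phase on the exo path, 21.4 kcal/mol, is lower than that on the endo path, 22.5 kcal/mol.

How wide is the gap between the two saddle points? In the calculation, the barrier in electronic energy above the separated molecules at ωB97M-V/def2-TZVP//B3LYP-D3(BJ)/def2-SVP in the gas phase of the endo path lies 1.1 kcal/mol above that of the exo path. The exo path is favoured over the endo path, of the paths computed. As for the size of that gap, the blind forecast of 2.0 kcal/mol for the gap by which the exo path would lie below the other, both barriers taken in electronic energy above the separated molecules at ωB97M-V/def2-TZVP//B3LYP-D3(BJ)/def2-SVP in the gas phase, came out 0.9 kcal/mol too large, which counts as a hit.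

What do the two transition states look like along the bonds that change? Charges are IAO charges and bond orders are Wiberg bond orders in the IAO basis, at B3LYP-D3(BJ)/def2-SVP. On the position of the saddle point along each path, the transition state is central in both paths. The atoms to compare are O4, O6, C9 and C3. Set side by side, the two paths are about the same in the mean share of their change in bond order that the two forming bonds have made, the charge on O4, the charge on O6, the charge on C9, the charge on C3 and the synchronicity, all at the transition state.

What of the two rings once closed? The reaction energy in electronic energy between the separate, relaxed molecules of the two sides at ωB97M-V/def2-TZVP//B3LYP-D3(BJ)/def2-SVP in the gas phase on the exo path, -18.0 kcal/mol, and that on the endo path, -18.0 kcal/mol, are about the same.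

One more look at the barriers remains, with the method that produced the geometries. The barrier in electronic energy above the separated molecules at B3LYP-D3(BJ)/def2-SVP in the gas phase on the exo path, 15.7 kcal/mol, and that on the endo path, 16.4 kcal/mol, are about the same.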